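Which bonds are made and which are broken in `O=c1n([C@H]2[C@@H:9]([C@H:8]([C@H](CS)O2)[O:6][C:1](C)=[O:2])F)cc(C)c([nH]1)=O>>[O:6]=[C:1]([OH:2])C.Cc1cn([C@H]2[C:9](=[CH:8][C@@H](O2)CS)F)c([nH]c1=O)=O`? O2-H9 forms, while O6-C8 and C9-H9 break. The drawing shows a loss of acetic acid from an acetate.

What sits on the reacting atoms? The reactant holds a five-membered ring of four carbons and one oxygen. C8 is a member of that ring and carries the acetate group through O6. C9, its neighbour in the ring, carries fluorine and H9. The other ring neighbour of C9 bears the nitrogen of a six-membered ring with two carbonyl groups, and the other ring neighbour of C8 bears a methylene group with a sulfur on it.

Where does H9 have to go? The atoms O2, C1, O6, C8, C9 and H9 form one connected chain in the reactant, with O2 as the carbonyl oxygen of the acetate group. H9 goes to O2 and to neither O6 nor C8. In the product, O2 carries the former H9 and C1-O2 becomes a single bond, C1-O6 becomes a double bond, and C8-C9 rises to a double bond. Fluorine stays on C9.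

How long are the three bonds that form or break at the saddle point? The transition state shows O2-H9 of length 1.22 Å and O6-C8 at 1.96 Å and C9-H9 at 1.40 Å. For comparison, the reactant has O6-C8 of length 1.43 Å in the path's first minimum and a C9-H9 distance of 1.09 Å at the path's reactant end. On the product side, the acid has O2-H9 measuring 0.97 Å at the product end.

How much bonding do these atoms share at the transition state? In what follows, the Wiberg bond orders come from GFN2-xTB. The computation returns a bond order of 0.46 for O2-H9 in the transition state, a bond order of 0.35 for O6-C8 and a bond order of 0.36 for C9-H9.

And the three bonds that stay in place but change their order? The acetate carbon has a bond order of 1.38 for C1-O2 and a bond order of 1.50 for C1-O6, and the ring shows a bond order of 1.34 for C8-C9.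

How high does this structure stand? Both energies and geometries were taken from a neural network potential, OrbMol v2. The potential aims to copy ωB97M-V/def2-TZVPD. A small network taught on like steps at the potential's target DFT level adjusted the electronic energies and left the geometries unchanged. Throughout, barriers count from the minimum on the reactant side, in gas-phase electronic energy. For this step the computation returns an activation barrier of 54.8 kcal/mol. A single initial conformer underlies the barrier.

Where does the step end? The two products close it with an energy of reaction of 8.0 kcal/mol between the path's two minima, where the products lie together as one complex. Zero-point energy is not part of the electronic energies, and a hydrogen moves in this step.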